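What can be read off the drawing before any number is trusted? One partner is `CC(C)(C)[C:5]#[N+:6][N-:3]C`. A tert-butyl group sits on C5, a methyl group sits on N3, and N6 stands between these two atoms. N6 bears a formal plus charge and N3 a formal minus charge. The other partner is `N#CC[CH:7]=[CH2:1]`. Its C1 is a plain methylene end, and its C7 carries a cyanomethyl group.

Which ends meet? The drawing allows two answers, and two bonds form in each. The substituted carbon at nitrogen path is drawn `CC(C)(C)[C:5]#[N+:6][N-:3]C.N#CC[CH:7]=[CH2:1]>>CC(C)(C)[C:5]1=[N:6][N:3](C)[C@@H:7](CC#N)[CH2:1]1`. There C5-C1 forms and N3-C7 forms. The substituted carbon at carbon path is drawn `CC(C)(C)[C:5]#[N+:6][N-:3]C.N#CC[CH:7]=[CH2:1]>>CC(C)(C)[C:5]1=[N:6][N:3](C)[CH2:1][C@H:7]1CC#N`. There C5-C7 forms and N3-C1 forms. The C1-C7 double bond drops to a single bond on both paths, and C5-N6, drawn triple in the partner, is drawn double in either product. Each product holds a five-membered ring made of C5, N6, N3, C1 and C7. The two rings differ in the neighbour of the carbon that bears the cyanomethyl group: N3 in one, C5 in the other. None of this gives a barrier.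

What would one expect from these structures alone? The forecaster reasoned that the carbon end of the dipole would be the more nucleophilic end. It thought that C5 would bond to C1 first and most tightly, and that N3 would close onto C7 later. The forecaster judged that the cyanomethyl group would be too weakly withdrawing to overturn this preference. The forecaster also argued that joining C5, with its tert-butyl group, to the substituted C7 would carry a penalty. N3 with only a methyl group should tolerate C7 much more comfortably. The forecaster expected that the substituted carbon at nitrogen path would have the lower barrier. It also guessed a figure for the gap between the two barriers.

Unless the sentence names something else, read every energy as electronic energy at ωB97M-V/def2-TZVP on geometries from B3LYP-D3(BJ)/def2-SVP in the gas phase and every barrier as measured from the separated molecules. As to the ordering of the two paths, the blind forecast that the substituted carbon at nitrogen path would have the lower barrier holds: the barrier in electronic energy above the separated molecules at ωB97M-V/def2-TZVP//B3LYP-D3(BJ)/def2-SVP in the gas phase on the substituted carbon at nitrogen path, 2.7 kcal/mol, is lower than that on the substituted carbon at carbon path, 5.3 kcal/mol. The blind forecast of 3.5 kcal/mol for the gap by which the substituted carbon at nitrogen path would lie below the other, both barriers taken in electronic energy above the separated molecules at ωB97M-V/def2-TZVP//B3LYP-D3(BJ)/def2-SVP in the gas phase, came out 0.9 kcal/mol too large, which counts as a hit.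

And the gap itself, as a plain difference? The barrier in electronic energy above the separated molecules at ωB97M-V/def2-TZVP//B3LYP-D3(BJ)/def2-SVP in the gas phase of the substituted carbon at carbon path lies 2.6 kcal/mol above that of the substituted carbon at nitrogen path. The substituted carbon at nitrogen path is favoured over the substituted carbon at carbon path, of the paths computed.

Two barriers alone leave open what differs at the two saddle points, and that needs looking at next. On each path the reacting atoms form a ring of five atoms at the transition state. Before any bond is graded, the scale has to be fixed: bond orders are Wiberg bond orders in the IAO basis and charges are IAO charges, at B3LYP-D3(BJ)/def2-SVP.

Where on the path do the saddle points stand? The transition state is early in both paths. How far have the forming bonds come by then? Set side by side, the mean share of their change in bond order that the two forming bonds have made at the transition state of the substituted carbon at nitrogen path, 24%, and that at the transition state of the substituted carbon at carbon path, 27%, are about the same.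

Do the two new bonds keep pace with each other? The synchronicity at the transition state of the substituted carbon at carbon path, 0.98, is larger than that at the transition state of the substituted carbon at nitrogen path, 0.89. For the pair on the second path, at the transition state of the substituted carbon at carbon path, N3-C1 and C5-C7 are about equally far along.

What of the charges? N3 plays the same part on both paths and is the natural atom to compare. The charge on N3 at the transition state of the substituted carbon at carbon path, -0.21 e, is more positive than that at the transition state of the substituted carbon at nitrogen path, -0.24 e. The carbons need asking about one path at a time. The calculation places 0.03 e on C5 at the transition state of the substituted carbon at nitrogen path, -0.31 e on C1 and -0.13 e on C7. Its counterpart holds 0.01 e on C5 at the transition state of the substituted carbon at carbon path, -0.28 e on C1 and -0.17 e on C7.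

Do the two products differ as well? The reaction energy in electronic energy between the separate, relaxed molecules of the two sides at ωB97M-V/def2-TZVP//B3LYP-D3(BJ)/def2-SVP in the gas phase on the substituted carbon at carbon path, -70.4 kcal/mol, is higher than that on the substituted carbon at nitrogen path, -72.8 kcal/mol.

One check remains for a sceptic: what becomes of the two barriers when the method that supplied the geometries also supplies the energies? The barrier in electronic energy above the separated molecules at B3LYP-D3(BJ)/def2-SVP in the gas phase on the substituted carbon at nitrogen path, -1.2 kcal/mol, is lower than that on the substituted carbon at carbon path, 1.4 kcal/mol.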